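Five atoms form the ring in which the bonds change, and the reaction as drawn identifies each of them: `CC(C)[N:3]=[N+:5]=[N-:9].COC[C:2]#[N:8]>>COC[c:2]1[n:3](C(C)C)[n:5][n:9][n:8]1`. As drawn, from left to right, this step is a 1,3-dipolar cycloaddition of an organic azide to a cyano group. Three of the five, N3, N5 and N9, make up the azide chain of `CC(C)[N:3]=[N+:5]=[N-:9]`, where N3 carries the isopropyl group. The remaining two, C2 and N8, are the carbon and the nitrogen of the cyano group in `COC[C:2]#[N:8]`, where C2 carries the methoxymethyl group. Two bonds form, N3-C2 and N9-N8, and each joins an end of the azide chain to an end of the cyano group, so a ring closes. The drawn product `COC[c:2]1[n:3](C(C)C)[n:5][n:9][n:8]1` holds all five atoms in that ring, with the isopropyl group still on N3 and the methoxymethyl group still on C2. Read round the ring, the atoms run C2, N3, N5, N9, N8 and back to C2. N5 gains no new partner in the drawing: it stays bonded to N3 and N9.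

The drawing leaves two things open: the height of the path and the place of its transition state. The calculation is the source for both, and the discussion keeps to what it shows. Here the level is B3LYP-D3(BJ)/def2-SVP in the gas phase, energies are told in electronic energy and a barrier is measured from the complex of the two partners, save where something else is named. The bond orders are of Wiberg's kind, in the IAO basis and the charges are IAO charges.

The pairs of atoms to look at are N3 with C2 and N9 with N8. 4% into the stretch of the path in which the bonds change, the electronic energy at B3LYP-D3(BJ)/def2-SVP in the gas phase stands at 13.3 kcal/mol above the complex of the two partners; N3-C2 is 2.30 Å long (bond order 0.10), N9-N8 is 2.55 Å long (0.05).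

Where does the transition state lie? The transition state comes at 42% of the stretch of the path in which the bonds change. How high does it stand? The computed climb comes out as a 23.8 kcal/mol barrier at B3LYP-D3(BJ)/def2-SVP in the gas phase, in electronic energy, above the complex of the two partners. Beside it the calculation sets a 27.4 kcal/mol barrier at ωB97M-V/def2-TZVP//B3LYP-D3(BJ)/def2-SVP in the gas phase, in electronic energy, above the complex of the two partners.

What lengths and bond orders do N3-C2 and N9-N8 have at the transition state? 42% into the stretch of the path in which the bonds change, the electronic energy at B3LYP-D3(BJ)/def2-SVP in the gas phase stands at 23.8 kcal/mol above the complex of the two partners; N3-C2 is 1.91 Å long (bond order 0.42), N9-N8 is 2.14 Å long (0.34). And how far have the two forming bonds come by then, counted in bond order? The two forming bonds have made 29% of their change in bond order at the transition state, on average: by that measure (under 40% early, over 60% late) it is early; where it lies on the way, in per cent of the stretch, is another measure. Along the path the bonds change in one stage.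

The atoms to return to are N3, C2, N9 and N8. 99% into the stretch of the path in which the bonds change, the electronic energy at B3LYP-D3(BJ)/def2-SVP in the gas phase stands at 23.4 kcal/mol below the complex of the two partners; N3-C2 is 1.39 Å long (bond order 1.21), N9-N8 is 1.43 Å long (1.21). The point at 99% of that stretch is not the path's end: its energy stands 5.0 kcal/mol above the minimum at the product end of the path. The calculation gives a -28.4 kcal/mol reaction energy at B3LYP-D3(BJ)/def2-SVP in the gas phase, in electronic energy, between the minima at the two ends of the path.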